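`O=C[C:8]([CH:4]=[CH2:9])=[CH2:7].Fc1cccc(C[CH:1]=[O:2])c1`

What happens to the barrier of this ring formation when the group on C8 is swapped, and what changes along with it?

Let us take it slowly and start from the drawing, with the formyl member as our example: `O=C[C:8]([CH:4]=[CH2:9])=[CH2:7].Fc1cccc(C[CH:1]=[O:2])c1>>O=C[C:8]1=[CH:4][CH2:9][O:2][C@H:1](Cc2cccc(F)c2)[CH2:7]1`. The first partner is `[CH2:9]=[CH:4][C:8](=[CH2:7])C=O`, a chain of four carbons. C7 and C9 are its two methylene ends, and C8 and C4 stand between them. The formyl group sits on C8, so it is a direct neighbour of C7 and of C4, while C9 lies one atom further along the chain. The second partner is `[O:2]=[CH:1]Cc1cccc(F)c1`. Its carbonyl carbon C1 carries one hydrogen, the double bond to O2, and a methylene that leads to a benzene ring bearing fluorine.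

Now follow the atoms. C7 forms a new bond to C1, and C9 forms a new bond to O2. C1-O2 drops to a single bond. C7-C8 and C4-C9 each drop to a single bond too, and C8-C4 rises to a double bond. At the transition state the reacting atoms form a ring of six atoms, and the same six atoms make up the ring of the drawn product, `O=C[C:8]1=[CH:4][CH2:9][O:2][C@H:1](Cc2cccc(F)c2)[CH2:7]1`. Walk around that ring and you meet O2, C1, C7, C8, C4 and C9, with the formyl group still on C8 and the arylmethyl chain on C1.

The aldehyde stays the same in all five members, and the one thing that varies is the group on C8. Besides the formyl partner there are `[CH2:9]=[CH:4][C:8](=[CH2:7])C(F)(F)F` with a trifluoromethyl group, `[CH2:9]=[CH:4][C:8](=[CH2:7])C` with a methyl group, `[CH2:9]=[CH:4][C:8](=[CH2:7])F` with a fluoro group and `[CH2:9]=[CH:4][C:8](=[CH2:7])Br` with a bromo group. We can sort them by the atom attached to C8. In the formyl, trifluoromethyl and methyl members that atom is a carbon, and in the fluoro and bromo members it is a halogen. In every member the group sits on a ring atom that takes part in neither of the two new bonds, right beside C7.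

Here is what one would expect from the structures alone. The forecaster reasoned that the aldehyde would be the electron-poor partner. The forecaster reasoned that the barrier would fall as C7 became more nucleophilic. The methyl group should push density into the diene, and the forecaster expected that it would give the lowest barrier. The bromo group should share its lone pairs at the cost of a moderate inductive pull, so the forecaster expected that it would come next. The fluoro group should donate as well, yet the forecaster argued that its strong inductive pull would place it behind bromo. The formyl group should drain density from the diene, but the forecaster judged that its conjugation would keep it ahead of the last member. The trifluoromethyl group should withdraw with no conjugation to offset it, and the forecaster expected that this member would have the highest barrier.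

Now we can open the calculation. Unless the sentence names something else, read every energy as electronic energy at ωB97M-V/def2-TZVP on geometries from B3LYP-D3(BJ)/def2-SVP in the gas phase and every barrier as measured from the separated molecules.

Turning to the five barriers: the blind forecast that the barriers would rise in the order the methyl member, the bromo member, the fluoro member, the formyl member and the trifluoromethyl member does not hold: in rising order of the barrier in electronic energy above the separated molecules at ωB97M-V/def2-TZVP//B3LYP-D3(BJ)/def2-SVP in the gas phase: the formyl member, 22.0 kcal/mol, and the fluoro member, 22.4 kcal/mol, about the same; the trifluoromethyl member, 23.7 kcal/mol, and the bromo member, 24.1 kcal/mol, and the methyl member, 24.6 kcal/mol, about the same. The calculation finds a range of 2.6 kcal/mol between the lowest and the highest value of the barrier in electronic energy above the separated molecules at ωB97M-V/def2-TZVP//B3LYP-D3(BJ)/def2-SVP in the gas phase in the series. For the same five saddle points there is also a range of 3.8 kcal/mol between the lowest and the highest value of the barrier in electronic energy above the separated molecules at B3LYP-D3(BJ)/def2-SVP in the gas phase in the series.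

Hold on to those barriers. We now ask which other quantity changes from member to member, taking one quantity at a time, and the reaction energy comes up for inspection straight away.

For the formyl partner the calculation arrives at a reaction energy for the formyl member of -33.0 kcal/mol in electronic energy between the separate, relaxed molecules of the two sides at ωB97M-V/def2-TZVP//B3LYP-D3(BJ)/def2-SVP in the gas phase. The trifluoromethyl group on C8 comes with a reaction energy for the trifluoromethyl member of -32.1 kcal/mol in electronic energy between the separate, relaxed molecules of the two sides at ωB97M-V/def2-TZVP//B3LYP-D3(BJ)/def2-SVP in the gas phase. Bromine on C8 brings a reaction energy for the bromo member of -30.1 kcal/mol in electronic energy between the separate, relaxed molecules of the two sides at ωB97M-V/def2-TZVP//B3LYP-D3(BJ)/def2-SVP in the gas phase. With the methyl group the figure is a reaction energy for the methyl member of -29.2 kcal/mol in electronic energy between the separate, relaxed molecules of the two sides at ωB97M-V/def2-TZVP//B3LYP-D3(BJ)/def2-SVP in the gas phase. Fluorine on C8 gives a reaction energy for the fluoro member of -28.6 kcal/mol in electronic energy between the separate, relaxed molecules of the two sides at ωB97M-V/def2-TZVP//B3LYP-D3(BJ)/def2-SVP in the gas phase.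

Does the reaction energy go along with the barrier?

Among the five members, in two of the four pairs that differ in both, the lower barrier in electronic energy above the separated molecules at ωB97M-V/def2-TZVP//B3LYP-D3(BJ)/def2-SVP in the gas phase goes with the lower reaction energy between the separate, relaxed molecules of the two sides, in the other two with the higher: the two do not go one way together; in two further pairs the barrier differs though the reaction energy does not.

The next questions concern bond orders and charges.

Charges are IAO charges and bond orders are Wiberg bond orders in the IAO basis, at B3LYP-D3(BJ)/def2-SVP. The transition state is central in all five members.

How far have the two new bonds come? C7-C1 stands at 48% of its change in bond order at the transition state of the formyl member, and C9-O2 stands at 33% of its change in bond order. At the transition state of the formyl member, C9-O2 is less advanced than C7-C1. The trifluoromethyl member has its own pair of values: C7-C1 stands at 44% of its change in bond order at the transition state of the trifluoromethyl member, and C9-O2 stands at 38% of its change in bond order. Here is the methyl member beside it: C7-C1 stands at 49% of its change in bond order at the transition state of the methyl member, and C9-O2 stands at 34% of its change in bond order.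

Look next at C7, the atom beside the group that varies. The optimised structures carry a charge of -0.27 e on C7 at the transition state of the formyl member, a charge of -0.29 e on C7 at the transition state of the trifluoromethyl member and a charge of -0.30 e on C7 at the transition state of the methyl member. The two halogen members have a charge of -0.30 e on C7 at the transition state of the bromo member and a charge of -0.34 e on C7 at the transition state of the fluoro member.

Does the charge on C7 go along with the barrier?

Among the five members, in three of the five pairs that differ in both, the lower barrier in electronic energy above the separated molecules at ωB97M-V/def2-TZVP//B3LYP-D3(BJ)/def2-SVP in the gas phase goes with the more negative charge on C7 at the transition state, in the other two with the less negative: the two do not go one way together; in one further pair the barrier differs though that charge does not.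

The next quantity is the distance between C9 and O2.

The optimised structures have C9-O2 measuring 2.09 Å at the transition state of the formyl member, C9-O2 measuring 2.07 Å at the transition state of the methyl member and C9-O2 measuring 2.04 Å at the transition state of the bromo member. Beside these stand C9-O2 measuring 2.02 Å at the transition state of the fluoro member and C9-O2 measuring 1.98 Å at the transition state of the trifluoromethyl member.

Does the C9-O2 distance at the transition state go along with the barrier?

Among the five members, in three of the four pairs that differ in both, the lower barrier in electronic energy above the separated molecules at ωB97M-V/def2-TZVP//B3LYP-D3(BJ)/def2-SVP in the gas phase goes with the longer C9-O2 distance at the transition state, in the other one with the shorter; in two further pairs the barrier differs though that distance does not.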